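Start with the forecaster's view. It could see the two structures and which bonds change, and it could see no number from the calculation. You get the same view: `CC(C)[C:7]1=[CH:8][CH:6]=[CH:3][C@@H:5]1[SiH3:2]>>CC(C)[C@@:7]1([SiH3:2])[CH:8]=[CH:6][CH:3]=[CH:5]1`. As drawn, from left to right, this step is a [1,5]-sigmatropic shift of a silyl group around a cyclopentadiene ring.

What can you read off for yourself? The ring has five carbons, C7, C8, C6, C3 and C5. On the left, silicon sits on C5, and the isopropyl group sits on C7, the ring carbon next to it. C7-C8 and C6-C3 are drawn double. On the right, silicon and the isopropyl group share C7, and C8-C6 and C5-C3 are drawn double. So Si2-C7 forms and Si2-C5 breaks, while the two double bonds of the ring move one position around it.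

What did the forecaster make of this? It reasoned that silicon was large and soft, with long and polarizable bonds to carbon. It expected a partly pentacoordinate silicon bridging C5 and C7 to make a comfortable transition state. It guessed a height for the barrier from these points. The forecaster expected the product to be somewhat less stable than the reactant, with the isopropyl group and silicon both on C7. It reasoned that the transition state should shift slightly toward the product side. The forecaster expected the breaking Si2-C5 bond to be a bit shorter than the forming Si2-C7 bond, with both stretched beyond a normal silicon-carbon single bond. The forecaster judged that the near-symmetry of the bridged silicon would keep the position central.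

Now the calculation. What kind of path do you get? The path has a single stage.

Take the bond that breaks. The calculation has an Si2-C5 distance of 1.91 Å at the reactant end of the path, then an Si2-C5 distance of 2.16 Å at the transition state. The forecast of 2.22 Å for Si2-C5 was 0.06 Å too long, which counts as a hit.

Now the bond that forms. Along the computed path stand an Si2-C7 distance of 1.94 Å at the product end of the path and an Si2-C7 distance of 2.15 Å at the transition state. The forecast of 2.30 Å for Si2-C7 was 0.15 Å too long, which counts as a hit. Side by side, Si2-C7 at the transition state, 2.15 Å, and Si2-C5, 2.16 Å, are about the same.

Next, look at charge and bond order. By bond order is meant the Wiberg bond order in the IAO basis, by charge the IAO charge, at B3LYP-D3(BJ)/def2-SVP. At the carbon that silicon leaves, the path has -0.36 e on C5 at the reactant end of the path, then -0.25 e on C5 at the transition state. At the carbon that silicon reaches, you find 0.00 e on C7 at the reactant end of the path, then -0.10 e on C7 at the transition state. Silicon itself carries 0.64 e on Si2 at the reactant end of the path, then 0.68 e on Si2 at the transition state.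

How far have the bonds come? The bridged structure has an Si2-C7 bond order of 0.43 and an Si2-C5 bond order of 0.43. The ring carries a C5-C3 bond order of 1.35 and a C8-C6 bond order of 1.45. Beside them stand a C7-C8 bond order of 1.30 and a C6-C3 bond order of 1.44. Si2-C7 stands at 53% of its change in bond order, and Si2-C5 stands at 51% of its change in bond order. The two forming and breaking bonds have made 52% of their change in bond order on average. The calculation also gives a synchronicity of 0.98 at the transition state. The blind forecast that the transition state would be central holds: this is a central transition state.

How high is the climb? Unless something else is named, an energy here is a free energy (harmonic, 1 atm) at ωB97M-V/def2-TZVP on geometries from B3LYP-D3(BJ)/def2-SVP in the gas phase, and a barrier is counted from the reactant at its lowest located minimum. Between the two sides the calculation puts a reaction energy in free energy (harmonic, 1 atm) between the separate, relaxed molecules of the two sides at ωB97M-V/def2-TZVP//B3LYP-D3(BJ)/def2-SVP in the gas phase that comes to 3.9 kcal/mol.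

What of a continuum around the molecules? Going from the gas phase to the SMD (solvation model based on density) continuum model of acetonitrile at B3LYP-D3(BJ)/def2-SVP, in electronic energy, moves the barrier, counted from the reactant at its lowest located minimum, by 0.0 kcal/mol, which counts as about the same. Going from the gas phase to the SMD (solvation model based on density) continuum model of toluene at B3LYP-D3(BJ)/def2-SVP, in electronic energy, moves the barrier, counted from the reactant at its lowest located minimum, by 0.1 kcal/mol, which counts as about the same.

And the barrier across the levels? In the calculation, with the saddle point and the minima on both sides kept as optimised at B3LYP-D3(BJ)/def2-SVP, the barrier in free energy (harmonic, 1 atm) above the reactant at its lowest located minimum in the gas phase comes to 15.6 kcal/mol at B3LYP-D3(BJ)/def2-SVP, 13.0 kcal/mol at PBE0-D3(BJ)/def2-SVP, 15.4 kcal/mol at ωB97X-D/def2-SVP, 15.1 kcal/mol at ωB97X-D/def2-TZVP and 14.0 kcal/mol at ωB97M-V/def2-TZVP. The blind forecast of 16.0 kcal/mol for the barrier in free energy (harmonic, 1 atm) above the reactant at its lowest located minimum at ωB97M-V/def2-TZVP//B3LYP-D3(BJ)/def2-SVP in the gas phase was 2.0 kcal/mol too high, which counts as a hit.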